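`c1[c:8]([cH:4]ccc1)[C@@H:5]1[N:7]([CH2:6]COC1)[C:1]([C@@H:2]1CNC[C@H]1c1ccccc1Br)=[O:3]`

The walk begins at the phenyl ring that carries bromine on the carbon beside its point of attachment. That ring hangs on a pyrrolidine whose own nitrogen bears hydrogen and lies away from the carbonyl group. The next ring carbon along, C2, holds the carbonyl carbon C1, with its oxygen O3, and C1 is bonded to N7, the nitrogen of a morpholine. What happens here is a rotation around the bond from carbon to nitrogen in a tertiary amide. Within the morpholine, N7 carries C5 and C6. C5 is a stereocentre and bears a second phenyl ring through C8, with C4 as one of the ring carbons beside C8. C6 is a methylene group that leads through a further methylene group to the ring oxygen. Both energies and geometries stem from a neural network potential named OrbMol v2.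

The drawing leaves several matters open. Which of C5 and C6 stands on the side of O3 at each minimum? How far does C1-N7 stretch on the way over, and does N7 stay planar there? Which neighbouring bonds join the motion? What does the passage cost?

At the start C6 stands on the side of O3, and at the end C5 does. The dihedral angle O3-C1-N7-C6 is about -5° at the start, 77° at the saddle and about 170° at the end. At the transition state the torsion O3-C1-N7-C5 comes to -56°; it is about -175° at the start and about -5° at the end. At the saddle point both groups on N7 lean toward O3, one on each face of the carbonyl plane. C1-N7 passes from 1.36 Å at the start to 1.44 Å in the transition structure and to 1.36 Å at the end. At the transition state the total of the bond angles around N7 comes to about 340°; it is 360° at the start and 360° at the end. C1-O3 runs from 1.22 Å at the start to 1.20 Å in the transition state and to 1.23 Å at the end. C1-C2 turns as well on the way, and the group joined through C5-C8 turns as well. C1-C2 is 1.52 Å at the start, 1.51 Å at the saddle and 1.53 Å at the end. The dihedral angle N7-C5-C8-C4 reads 83° at the saddle, against about 125° at the start and about 110° at the end.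

The measure is gas-phase electronic energy, from the starting minimum, except where stated. The turn demands an 18.8 kcal/mol barrier in electronic energy and a barrier of 18.4 kcal/mol in free energy (298 K, one atmosphere, low modes treated after Grimme). The barrier belongs to a single starting conformer. The second minimum sits 7.3 kcal/mol above the first in electronic energy. OrbMol v2 aims to copy ωB97M-V with def2-TZVPD. In free energy at 298 K the end lies at 7.0 kcal/mol against the start. From there the molecule faces a barrier of 11.5 kcal/mol in electronic energy for the way back. Only one of the two paths over the top was calculated.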